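`CC(=O)[C:7]1=[CH:8][C@H:4](C)[C:1](=O)[O:6][CH2:9]1>>CC(=O)[C:7](/[CH:8]=[CH:4]/C)=[CH2:9].O=[C:1]=[O:6]`

`C[C@@H:4]1[CH:8]=[C:7](C(F)(F)F)[CH2:9][O:6][C:1]1=O>>C/[CH:4]=[CH:8]/[C:7](C(F)(F)F)=[CH2:9].O=[C:1]=[O:6]`

The two reactions drawn here belong to one class: read from left to right, each is a retro-hetero-Diels-Alder loss of carbon dioxide from a 3,6-dihydro-2-pyranone to a diene.

In both the acetyl member and the trifluoromethyl member, the reactant has the same six-membered ring, a cyclic ester. The carbonyl carbon C1 is bonded to the ring oxygen O6, and O6 to the methylene carbon C9. C9 is bonded to C7, C7 is joined by a double bond to C8, and C8 is bonded to C4. C4 bears a methyl group and a hydrogen, and its bond to C1 completes the ring. Two bonds break in each reaction, C4-C1 and C9-O6, and no bond forms between atoms that were apart. C4-C8 and C7-C9 each rise to a double bond, C8-C7 drops to a single bond, and O6-C1 rises to a double bond. The one group that is changed sits on C7: an acetyl group in the acetyl member, a trifluoromethyl group in the trifluoromethyl member. C7 stands in neither of the breaking bonds; it is the direct neighbour of C9 and lies two bonds from C4. The products of each reaction are carbon dioxide, made from C1 and its two oxygen atoms, and a diene built from C4, C8, C7 and C9, with the methyl group on C4, a methylene end at C9 and the varied group on C7.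

All barriers here come from one level, B3LYP-D3(BJ)/def2-SVP, in the gas phase; both members' barriers are counted from the reactant at its lowest located minimum; no structure is optimised anew for the other kind of energy: geometries and harmonic frequencies are those of B3LYP-D3(BJ)/def2-SVP; which barrier is the lower is said only for gaps over 1.0 kcal/mol; the free energies are for 298.15 K, each molecule taken as an ideal gas at 1 atm.

The acetyl member comes to a barrier of 38.9 kcal/mol in electronic energy, the trifluoromethyl member to one of 40.2 kcal/mol; the acetyl member's is the lower by 1.3 kcal/mol.

In free energy the calculation gives 36.3 kcal/mol for the acetyl member and 36.9 kcal/mol for the trifluoromethyl member, a gap of 0.6 kcal/mol: too close to call.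

Between electronic energy and free energy the two barriers move by -2.6 kcal/mol (the acetyl member) and -3.3 kcal/mol (the trifluoromethyl member); the trifluoromethyl member's barrier less the acetyl member's makes a gap of +1.3 kcal/mol before the change and of +0.6 kcal/mol after, a move of 0.7 kcal/mol.

Across 387 counted pairs of 306 reactions in this class, a barrier's move has a median size of 2.1 kcal/mol, a gap's move one of 0.5 kcal/mol, and eight of ten gaps move by no more than 1.1 kcal/mol; the order that is called in electronic energy, in 267 pairs, stands in free energy in 242, is turned round in 1 and is too close to call in 24; this pair is among those counted.

As for a further pair of this class, the estimate of the gap in free energy is the gap in electronic energy, to within 1.1 kcal/mol in eight cases of ten; a barrier by itself moves by 2.1 kcal/mol in the median, at least twice as far as a gap (0.5 kcal/mol); what is counted is what the change of the kind of energy does to a pair's gap, not the error of the harmonic treatment.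

Here the gap moves by 0.7 kcal/mol, which is within the allowance of 1.1 kcal/mol; the acetyl member has the lower barrier in electronic energy; in free energy the two are too close to call.

How often such an estimate holds was counted on some computed cases of the class; for further cases it may hold less often.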